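A: Read the drawing first. In `C[C:1](C)([NH:3][OH:8])[CH3:7]` the carbon C1 bears three methyl groups, one of them C7, and the nitrogen N3. N3 carries a hydrogen and the hydroxyl oxygen O8.

B: And in the product `C[C:1](C)([OH:8])[NH:3][CH3:7]`?

A: There O8 sits on C1 and the methyl carbon C7 sits on N3, while C1 and N3 are bonded on both sides. Two bonds break, C1-C7 and N3-O8. Two bonds form, C7-N3 and C1-O8. The reacting atoms make a ring of four at the saddle point.

B: What would one say of it without numbers?

A: The forecaster reasoned that the nitrogen-oxygen bond is the weakest of those involved and should be stretched a great deal at the saddle point. It thought that nitrogen would then be left short of electrons. The forecaster judged methyl a poor migrating group, so it expected the methyl carbon to bridge only partly toward nitrogen. On a bond-order measure it expected the nitrogen-oxygen cleavage to be the further along of the two.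

B: And the height of the barrier?

A: The forecaster argued that two sigma bonds would have to stretch before the new ones give much back, so the barrier should be high. It thought that the weak heteroatom bond, the tertiary carbon and a strong driving force should place it in the lower part of the range it had in mind for neutral shifts of this kind.

The RGD1 data set gives the saddle point and the energies: electronic energies at B3LYP-D3/TZVP in the gas phase, each side as the set optimised it. Ours, on the set's geometries, are the bond orders (Wiberg, IAO basis) and the IAO charges, at B3LYP-D3(BJ)/def2-SVP. The set assigned the saddle point to this reaction with a trained classifier, and it reports no path followed from it at a DFT level.

B: How long are the four bonds at the saddle point?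

A: The optimised structure has 2.01 Å for C7-N3 and 2.27 Å for C1-O8 and 2.12 Å for C1-C7 and 2.10 Å for N3-O8 at the transition state.

B: Against the two lengths that were forecast?

A: For the forming bond to nitrogen, the forecast of 2.00 Å for C7-N3 came out 0.01 Å too short, which counts as a hit. The forecast of 2.15 Å for N3-O8 came out 0.05 Å too long, which counts as a hit.

B: How far has each bond come?

A: Take the breaking pair: N3-O8 stands at 70% of its change in bond order, and C1-C7 stands at 67% of its change in bond order. At the transition state, N3-O8 and C1-C7 are about equally far along.

B: And the forming pair?

A: Here C7-N3 stands at 36% of its change in bond order at the transition state, and C1-O8 stands at 16% of its change in bond order. Breaking against forming at nitrogen: the forecast that N3-O8 would be further along than C7-N3 at the transition state holds: at the transition state, N3-O8 is further along than C7-N3; by the shares of their change, 70% for N3-O8 and 36% for C7-N3.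

B: Where does that put the saddle point between the two sides?

A: Over the whole ring, on average the four forming and breaking bonds stand at 47% of their change in bond order, and the transition state is central.

B: Now the energy. How high is the climb?

A: The calculation finds a barrier of 76.2 kcal/mol above the reactant. As to the height, the blind forecast of 74.0 kcal/mol for the barrier came out 2.2 kcal/mol too low.

B: How do the two sides compare?

A: The step comes with a -28.2 kcal/mol reaction energy.

B: And the way back?

A: It faces a reverse barrier above the product that comes to 104.4 kcal/mol.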